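Let us start at the board with what the drawing gives us. On the left stands `C[C:6](C)=[S+:5][O-:1]`: C6 carries two methyl groups and a double bond to S5, S5 carries a formal positive charge, and O1, bonded to S5, carries a formal negative charge. Beside it we write `CC(C)OC[C:3]#[CH:4]`: C4 is the terminal alkyne carbon and bears one hydrogen, while C3 bears a methylene group, whose oxygen leads on to an isopropyl group. The whole step, with its labels, is `C[C:6](C)=[S+:5][O-:1].CC(C)OC[C:3]#[CH:4]>>CC(C)OC[C:3]1=[CH:4][C:6](C)(C)[S:5][O:1]1`.

The step drawn here, read from left to right, is a 1,3-dipolar cycloaddition of a sulfine (a thiocarbonyl oxide) to an alkyne.

Now we read the changes off the two sides. C6 and O1 are the two ends of the chain C6, S5, O1, and they meet the two alkyne carbons: C6-C4 forms at the carbon with the hydrogen, and O1-C3 forms at the carbon with the side chain. C6-S5 is drawn double on the left and single on the right, and C4-C3 is drawn triple on the left and double on the right. The formal charges on S5 and O1 are gone on the right. The molecule on the right holds a ring of five atoms. In that ring S5 stands between C6 and O1, the two methyl groups stay on C6, and the ether side chain stays on C3.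

We fix our terms now. Unless the sentence names something else, read every energy as electronic energy at B3LYP-D3(BJ)/def2-SVP in the gas phase and every barrier as measured from the complex of the two partners. Likewise, by bond order is meant the Wiberg bond order in the IAO basis.

We follow the path from the left-hand side. Where does the transition state lie? The transition state lies at 36% of the stretch of the path in which the bonds change. There we look at C6 and C4, and at O1 and C3. 36% into the stretch of the path in which the bonds change, the electronic energy at B3LYP-D3(BJ)/def2-SVP in the gas phase stands at 21.8 kcal/mol above the complex of the two partners; C6-C4 is 2.16 Å long (bond order 0.37), O1-C3 is 2.23 Å long (0.26).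

How high is the barrier, at the level of the geometry and at a second level? The calculation gives a 21.8 kcal/mol barrier in electronic energy above the complex of the two partners at B3LYP-D3(BJ)/def2-SVP in the gas phase. Beside it stands a 27.5 kcal/mol barrier in electronic energy above the complex of the two partners at ωB97M-V/def2-TZVP//B3LYP-D3(BJ)/def2-SVP in the gas phase.

How far have the two forming bonds come at the transition state? At the transition state the two forming bonds stand, on average, at 31% of their change in bond order; under 40% counts as early and over 60% as late, so it is early; the per cent of the stretch measures something else, the place on the way. The path runs in one stage.

We go on along the path and read C6-C4 and O1-C3 once more. 97% into the stretch of the path in which the bonds change, the electronic energy at B3LYP-D3(BJ)/def2-SVP in the gas phase stands at 32.0 kcal/mol below the complex of the two partners; C6-C4 is 1.57 Å long (bond order 0.97), O1-C3 is 1.46 Å long (0.97). At 97% of that stretch the path is not yet at its end: the energy there lies 20.1 kcal/mol above the minimum at the product end of the path. Over the whole path the calculation finds a reaction energy of -52.1 kcal/mol in electronic energy between the minima at the two ends of the path at B3LYP-D3(BJ)/def2-SVP in the gas phase. A basis as small as def2-SVP describes oxidised sulfur poorly. With the geometries unchanged, a better level, ωB97M-V/def2-TZVP, gives this step a reaction energy of -44.5 kcal/mol.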